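The question asks, for the step `COC(=O)[C:8]1=[CH:6][CH:1]=[CH:2][CH2:4][S:5](=O)(=O)[CH2:10]1>>COC(=O)[C:8](/[CH:6]=[CH:1]\[CH:2]=[CH2:4])=[CH2:10].O=[S:5]=O`, how high the barrier is and by how much that number differs from one level of theory to the next.

Two bonds have to break, C4-S5 and C10-S5, and each joins sulfur to a ring methylene. No new bond joins atoms that were apart in the ring. Along the carbon skeleton the drawn double bonds change places: C4-C2 rises to a double bond, C1-C6 rises to a double bond and C8-C10 rises to a double bond, while C2-C1 drops to a single bond and C6-C8 drops to a single bond. S5 leaves with its two oxygens as `O=S=O`, the seven-membered ring of `COC(=O)[C:8]1=[CH:6][CH:1]=[CH:2][CH2:4][S:5](=O)(=O)[CH2:10]1` opens, and the six carbons C4, C2, C1, C6, C8 and C10 remain as the chain of `[CH2:4]=[CH:2]/[CH:1]=[CH:6]\[C:8](=[CH2:10])C(=O)OC`, with the ester group still on C8.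

As drawn, from left to right, this step is a cheletropic loss of sulfur dioxide from a 2,7-dihydrothiepine 1,1-dioxide to a hexa-1,3,5-triene whose middle double bond is cis along the chain.

The saddle point and the minima on both sides were optimised at B3LYP-D3(BJ)/def2-SVP, and B3LYP-D3(BJ)/6-31G(d) and ωB97M-V/def2-TZVP are single points on those geometries. What does each single-point level do to the barrier? What is the barrier at each level? And what energy separates the two sides of the step?

In this answer, energies are given in electronic energy at B3LYP-D3(BJ)/def2-SVP in the gas phase, unless something else is named, and a barrier is counted from the reactant at its lowest located minimum. Take the same functional with the other basis set: going from B3LYP-D3(BJ)/def2-SVP to B3LYP-D3(BJ)/6-31G(d)//B3LYP-D3(BJ)/def2-SVP, in electronic energy in the gas phase, raises the barrier, counted from the reactant at its lowest located minimum, by 2.6 kcal/mol. Next comes a change of both functional and basis set: going from B3LYP-D3(BJ)/def2-SVP to ωB97M-V/def2-TZVP//B3LYP-D3(BJ)/def2-SVP, in electronic energy in the gas phase, raises the barrier, counted from the reactant at its lowest located minimum, by 16.7 kcal/mol.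

Now the barriers themselves, level by level: on the geometries optimised at B3LYP-D3(BJ)/def2-SVP, the saddle point's and those of the minima on both sides, the barrier in electronic energy above the reactant at its lowest located minimum in the gas phase comes to 21.0 kcal/mol at B3LYP-D3(BJ)/def2-SVP, 23.6 kcal/mol at B3LYP-D3(BJ)/6-31G(d) and 37.7 kcal/mol at ωB97M-V/def2-TZVP.

The two sides of the step remain to be compared. The calculation gives a reaction energy in electronic energy between the separate, relaxed molecules of the two sides at B3LYP-D3(BJ)/def2-SVP in the gas phase that comes to 18.1 kcal/mol. For the first single-point level there is a reaction energy in electronic energy between the separate, relaxed molecules of the two sides at B3LYP-D3(BJ)/6-31G(d)//B3LYP-D3(BJ)/def2-SVP in the gas phase that comes to 21.2 kcal/mol. The second single-point level yields a reaction energy in electronic energy between the separate, relaxed molecules of the two sides at ωB97M-V/def2-TZVP//B3LYP-D3(BJ)/def2-SVP in the gas phase that comes to 24.7 kcal/mol.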